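In acetic acid, `C[C:2](=O)[OH:5]`, the carbonyl carbon C2 bears a methyl group and the hydroxyl oxygen O5. In formamide, `N[CH:9]=O`, the carbonyl carbon C9 bears an amino group and the hydrogen H9. Acetic acid has four non-hydrogen atoms, formamide has three, and neither molecule carries a formal charge. The step as drawn is `C[C:2](=O)[OH:5].N[CH:9]=O>>C[C:2](=O)[C:9](N)=O.[OH2:5]`. A carbon-carbon bond forms, a hydrogen-oxygen bond forms, a carbon-hydrogen bond breaks and a carbon-oxygen bond breaks: this pattern the step shares with the other members of its class, steps that start from two molecules, all from a public data set, all recomputed alike. Membership goes by the changing bonds and by which of them share an atom, not by what else the molecules bear; the largest member has 10 non-hydrogen atoms.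

Which bonds change, and between which atoms? C9-H9 breaks in formamide and C2-O5 breaks in acetic acid. C2-C9 forms and O5-H9 forms. C2 and O5 come from acetic acid, C9 and H9 from formamide, so each new bond links an atom of one molecule to an atom of the other.

What shape do the reacting atoms take at the saddle point? There C2, O5, H9 and C9 form a ring of four atoms.

What does each reacting atom bear in the products? In `C[C:2](=O)[C:9](N)=O`, C2 carries the methyl group, its carbonyl oxygen and C9, while C9 carries the amino group, its carbonyl oxygen and C2. The second product is water, `[OH2:5]`, where O5 carries two hydrogens, the former H9 among them.

The geometries come from B3LYP-D3(BJ)/def2-SVP; the barriers, electronic energies in the gas phase, count from the separated molecules. The barrier of this step: 67.6 kcal/mol at B3LYP-D3(BJ)/def2-SVP; 73.2 kcal/mol at ωB97M-V/def2-TZVP; the move, +5.6 kcal/mol. In its class, 72 steps computed alike, the same change comes to +6.3 kcal/mol in the median and to between +4.5 kcal/mol and +8.4 kcal/mol in eight of ten: this step lies inside that span. Take the barrier at B3LYP-D3(BJ)/def2-SVP of a next step computed alike and add the median of its class; the barrier at ωB97M-V/def2-TZVP should lie within 2.1 kcal/mol of that: eight of ten or more of the counted steps lay inside. Left as it stands, this step's 67.6 kcal/mol at B3LYP-D3(BJ)/def2-SVP lies 5.6 kcal/mol from its barrier at ωB97M-V/def2-TZVP; with the median added the sum reads 73.9 kcal/mol and misses by 0.7 kcal/mol: within the allowance. This step belongs to the 72 steps counted.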